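Look at what hangs on the six reacting carbons in `C1COC(/[C:4](=[CH:3]/[CH:9]=[CH2:8])[CH:7]=[CH2:5])O1>>C1COC([C:4]2=[CH:7][CH2:5][CH2:8][CH:9]=[CH:3]2)O1`: a five-membered dioxolane ring is bonded through its acetal carbon to C4, and the other five carbons carry hydrogen alone. As drawn, from left to right, this step is a 6 pi electrocyclic ring closure.

The reactant `[CH2:8]=[CH:9]/[CH:3]=[C:4](\[CH:7]=[CH2:5])C1OCCO1` is an open chain of six carbons with three double bonds in a row: C8 to C9, C3 to C4 and C7 to C5. C8 and C5 are the two methylene ends of the chain, each with two hydrogens. C9, C3 and C7 each bear one hydrogen. C4 bears none: its neighbours are C3, C7 and the acetal carbon, which holds one hydrogen and the two ring oxygens. The central double bond, C3-C4, is drawn with C9 and C7 on the same side, and the acetal carbon stands across from C9. The dioxolane ring is drawn the same on both sides of the arrow, and none of its bonds changes.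

One bond forms, C8-C5, and it joins the two methylene ends, so a six-membered carbon ring closes. C8-C9, C3-C4 and C7-C5 each drop to a single bond. C9-C3 and C4-C7 each rise to a double bond. No atom enters or leaves. The product `[CH:9]1=[CH:3][C:4](C2OCCO2)=[CH:7][CH2:5][CH2:8]1` is a cyclohexadiene: its new ring holds two neighbouring methylene groups, C5 and C8, and a pair of double bonds linked through C3-C4, and C4 now bears the acetal carbon as a ring member of that diene.

The geometries come from B3LYP-D3(BJ)/def2-SVP; the barriers, electronic energies in the gas phase, count from the reactant at its lowest located minimum. This step's barrier is 27.8 kcal/mol at B3LYP-D3(BJ)/def2-SVP and 27.8 kcal/mol at B3LYP-D3(BJ)/def2-TZVP: it moves by 0.0 kcal/mol. Eight of ten of the 171 steps of its class computed alike show a move between +0.1 kcal/mol and +1.0 kcal/mol, with a median of +0.6 kcal/mol: this step lies under the lower end of that span. For a next step of this class computed alike: add the class's median to the barrier at B3LYP-D3(BJ)/def2-SVP and allow for 0.5 kcal/mol: so near the sum came to the barrier at B3LYP-D3(BJ)/def2-TZVP in eight of ten or more of these steps. On this step itself 27.8 kcal/mol with the median added gives 28.4 kcal/mol, 0.6 kcal/mol from the 27.8 kcal/mol at B3LYP-D3(BJ)/def2-TZVP: outside that allowance.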